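The methyl member: `CC(C)/[CH:6]=[S+:5]/[O-:3].C/[CH:4]=[CH:7]/C>>CC(C)[C@@H:6]1[S:5][O:3][C@H:7](C)[C@H:4]1C`. The 2-furyl member: `CC(C)/[CH:6]=[S+:5]/[O-:3].C/[CH:4]=[CH:7]/c1ccco1>>CC(C)[C@@H:6]1[S:5][O:3][C@H:7](c2ccco2)[C@H:4]1C`. Taken from left to right as drawn, the one reaction is a 1,3-dipolar cycloaddition of a sulfine (a thiocarbonyl oxide) to an alkene and so is the other.

Both the methyl member and the 2-furyl member start from the same sulfine: an isopropyl group on C6, a double bond C6-S5, and O3 attached to S5, with a formal plus on S5 and a formal minus on O3. The second molecule on the left-hand side is an alkene in both, with its double bond between C4 and C7 and a methyl group on C4. The right-hand side is one uncharged molecule in each case, a five-membered ring that runs C6, S5, O3, C7, C4 and closes back onto C6. Two bonds form: C6-C4 and O3-C7. C6-S5 drops to a single bond, and so does C4-C7. The formal charges on S5 and O3 are gone. Every pair of atoms bonded on the left is still bonded on the right. The one changed group is on C7: a methyl group in the methyl member, a 2-furyl group in the 2-furyl member. On the left-hand side it is attached directly to the alkene carbon C7. On the right-hand side it is attached to the ring carbon C7, bonded to both O3 and C4, and so it is again on an atom whose bonds change.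

A reaction energy is, for both members, the difference between the separate, relaxed molecules of the two sides, left-hand side subtracted from right-hand side; only the level changes; the reaction energies stay electronic and in the gas phase; two reaction energies within 1.0 kcal/mol of each other are too close to call; otherwise the more negative one is named as the lower; the structures of reactants and products were optimised once, at B3LYP-D3(BJ)/def2-SVP, and both levels use them. At B3LYP-D3(BJ)/def2-SVP, -45.7 kcal/mol is computed as the reaction energy of the methyl member, -39.6 kcal/mol as that of the 2-furyl member; the methyl member's reaction energy is the lower of the two, by 6.1 kcal/mol. Taken at B3LYP-D3(BJ)/def2-TZVP, the reaction energy is -27.8 kcal/mol in the methyl member's case and -20.7 kcal/mol in the 2-furyl member's: a difference of 7.1 kcal/mol, and the methyl member lies lower. The difference, the 2-furyl member's reaction energy less the methyl member's, is itself a reaction energy: that of a formal exchange, the 2-furyl member's reaction run forwards and the methyl member's run backwards. Between B3LYP-D3(BJ)/def2-SVP and B3LYP-D3(BJ)/def2-TZVP the shifts in reaction energy are +17.9 kcal/mol for the methyl member, +18.9 kcal/mol for the 2-furyl member: the difference goes from +6.1 kcal/mol to +7.1 kcal/mol, a change of 1.0 kcal/mol. For this class the count runs over 480 pairs, which draw on 376 reactions: a pair's difference changes by a median of 0.6 kcal/mol, against 18.3 kcal/mol for a reaction energy alone, both as sizes; in eight pairs out of ten the change is 1.5 kcal/mol or less; 374 pairs can be ranked at B3LYP-D3(BJ)/def2-SVP, and at B3LYP-D3(BJ)/def2-TZVP the ranking is unchanged in 329, reversed in 2 and lost, as too close, in 43; this pair is part of that count. For a pair of the class that was not counted, no correction is applied: the difference at B3LYP-D3(BJ)/def2-SVP is taken over at B3LYP-D3(BJ)/def2-TZVP, and eight times out of ten that misses by 1.5 kcal/mol or less; of the 374 ranked pairs the ranking survives in 329; one reaction energy alone shifts by 18.3 kcal/mol in the median, at least double the 0.6 kcal/mol of a difference; agreement between the two settings is counted; the accuracy of either level is a separate matter. Held against that rule, this pair's difference changes by 1.0 kcal/mol, within the rule's 1.5 kcal/mol; at B3LYP-D3(BJ)/def2-SVP as at B3LYP-D3(BJ)/def2-TZVP, the lower reaction energy belongs to the methyl member.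

How often such an estimate holds was counted on some computed cases of the class; for further cases it may hold less often.

On the same geometries the more reliable ωB97M-V/def2-TZVP gives reaction energies of -37.9 kcal/mol for the methyl member and -32.5 kcal/mol for the 2-furyl member.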